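`c1ccc(-c2cc[c:5]([N+:9]#[C-:3])cc2)nc1`

I start with what is drawn. C5 is a carbon of a benzene ring. It carries N9, and N9 carries the terminal C3. N9 has a formal positive charge and C3 a formal negative charge. Opposite C5 on the benzene ring sits a pyridine ring, attached through the carbon next to its nitrogen. The reaction as drawn is `c1ccc(-c2cc[c:5]([N+:9]#[C-:3])cc2)nc1>>c1ccc(-c2cc[c:5]([C:3]#[N:9])cc2)nc1`. The step drawn here, read from left to right, is a rearrangement of an isocyanide to a nitrile. I read off the changes. C5-C3 forms. C5-N9 breaks.

How hard should that be? The forecaster pictured a single shift with C5 bridging C3 and N9. It reasoned that the barrier should depend on the cost of that bridging geometry. It expected partial loss of conjugation between the ring and the isocyanide group to add to that cost. It expected the bridging carbon to carry partial positive character. It thought the pi system of the ring should ease the shift of an aryl carbon. It judged that the pyridine ring should work slightly against that charge. It expected that effect to be weak at such a remote position.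

Then the energy of the whole step. The forecaster reasoned that a carbon-carbon single bond plus a carbon-nitrogen triple bond should be much more stable than a carbon-nitrogen single bond plus a polarized isocyanide unit. It expected conjugation with the ring to be similar on both sides. It concluded that the step should run strongly downhill.

Now I need a first number. Energies are given in electronic energy at ωB97M-V/def2-TZVP//B3LYP-D3(BJ)/def2-SVP in the gas phase, unless something else is named, and a barrier is counted from the reactant at its lowest located minimum. The calculation gives a 37.2 kcal/mol barrier in electronic energy above the reactant at its lowest located minimum at ωB97M-V/def2-TZVP//B3LYP-D3(BJ)/def2-SVP in the gas phase. The blind forecast of 34.0 kcal/mol for the barrier in electronic energy above the reactant at its lowest located minimum at ωB97M-V/def2-TZVP//B3LYP-D3(BJ)/def2-SVP in the gas phase came out 3.2 kcal/mol too low.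

I take that bare electronic energy as my start. Next comes a 35.5 kcal/mol barrier in electronic energy with zero-point energy above the reactant at its lowest located minimum at ωB97M-V/def2-TZVP//B3LYP-D3(BJ)/def2-SVP in the gas phase. Then I have a 35.4 kcal/mol barrier in enthalpy above the reactant at its lowest located minimum at ωB97M-V/def2-TZVP//B3LYP-D3(BJ)/def2-SVP in the gas phase. The step after that brings a 36.1 kcal/mol barrier in free energy (harmonic, 1 atm) above the reactant at its lowest located minimum at ωB97M-V/def2-TZVP//B3LYP-D3(BJ)/def2-SVP in the gas phase.

One more choice remains. The standard state says at which pressure or concentration of each species a free energy is quoted. Changing it gives a 36.1 kcal/mol barrier in free energy (harmonic, 1 M) above the reactant at its lowest located minimum at ωB97M-V/def2-TZVP//B3LYP-D3(BJ)/def2-SVP in the gas phase.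

Now I keep the geometries and change the method. On the geometries optimised at B3LYP-D3(BJ)/def2-SVP, the saddle point's and those of the minima on both sides, the barrier in electronic energy above the reactant at its lowest located minimum in the gas phase comes to 42.1 kcal/mol at B3LYP-D3(BJ)/def2-SVP, 38.9 kcal/mol at B3LYP-D3(BJ)/6-31G(d), 37.4 kcal/mol at M06-2X/6-311+G(d,p), 37.8 kcal/mol at PBE0-D3(BJ)/def2-TZVP and 37.2 kcal/mol at ωB97M-V/def2-TZVP.

Last, I surround the molecule with a continuum. Going from the gas phase to the SMD (solvation model based on density) continuum model of acetonitrile at B3LYP-D3(BJ)/def2-SVP, in electronic energy, moves the barrier, counted from the reactant at its lowest located minimum, by 0.6 kcal/mol, which counts as about the same.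

That leaves where the step leads. The path ends with a reaction energy in electronic energy between the minima at the two ends of the path at ωB97M-V/def2-TZVP//B3LYP-D3(BJ)/def2-SVP in the gas phase that comes to -19.6 kcal/mol. The blind forecast of -23.0 kcal/mol for the reaction energy in electronic energy between the separate, relaxed molecules of the two sides at ωB97M-V/def2-TZVP//B3LYP-D3(BJ)/def2-SVP in the gas phase came out 3.3 kcal/mol too low.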